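`Br[C:6]#[N+:9][O-:2].CC(=O)/[CH:5]=[CH:7]/C(C)C`

The bromine sits on C6, the carbon end of the nitrile oxide `Br[C:6]#[N+:9][O-:2]`. That unit runs from C6 through N9 to O2; N9 bears a formal positive charge, and O2 bears a formal negative charge and no substituent. In the alkene `CC(=O)/[CH:5]=[CH:7]/C(C)C`, C5 carries the acetyl group and C7 carries the isopropyl group, each with one hydrogen, and the two groups stand trans across the double bond. The two ends of each partner therefore differ, and two orientations are open.

Both orientations share the same kinds of change as drawn: two new bonds form, C6-N9 drops to a double bond, C5-C7 drops to a single bond, and a ring of five atoms closes. The fork lies in which alkene carbon meets which end of the nitrile oxide. The acetyl-bearing carbon at oxygen path, `Br[C:6]#[N+:9][O-:2].CC(=O)/[CH:5]=[CH:7]/C(C)C>>CC(=O)[C@H:5]1[O:2][N:9]=[C:6](Br)[C@@H:7]1C(C)C`, forms C6-C7 and O2-C5 and leads to `CC(=O)[C@H:5]1[O:2][N:9]=[C:6](Br)[C@@H:7]1C(C)C`. The ring of this product has O2 between C5 and N9, and C7 with its isopropyl group stands next to the bromine-bearing C6. The acetyl-bearing carbon at carbon path, `Br[C:6]#[N+:9][O-:2].CC(=O)/[CH:5]=[CH:7]/C(C)C>>CC(=O)[C@@H:5]1[C:6](Br)=[N:9][O:2][C@H:7]1C(C)C`, forms C6-C5 and O2-C7 and leads to `CC(=O)[C@@H:5]1[C:6](Br)=[N:9][O:2][C@H:7]1C(C)C`. The ring of this product has O2 between C7 and N9, and C5 with its acetyl group stands next to C6.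

The forecaster reasoned that the bare oxygen end would be the slim one and that the bromine-bearing carbon end would need the room. The forecaster judged that the branched isopropyl group would make C7 the tighter site, while the flat acetyl group should leave C5 open. The slim O2 should then go to C7, and C6 should go to C5. The forecaster also reasoned that the acetyl group would pull electron density out of the alkene and leave C7 as the electron-poor site. The nucleophilic oxygen should seek that site, and the electrophilic C6 should pair with C5. The forecaster expected that the acetyl-bearing carbon at carbon path would have the lower barrier, and it expected a moderate but clear gap between the two.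

Unless something else is named, an energy here is an electronic energy at ωB97M-V/def2-TZVP on geometries from B3LYP-D3(BJ)/def2-SVP in the gas phase, and a barrier is counted from the separated molecules. On the order of the two barriers, the blind forecast that the acetyl-bearing carbon at carbon path would have the lower barrier does not hold: the barrier in electronic energy above the separated molecules at ωB97M-V/def2-TZVP//B3LYP-D3(BJ)/def2-SVP in the gas phase on the acetyl-bearing carbon at carbon path, 9.3 kcal/mol, is higher than that on the acetyl-bearing carbon at oxygen path, 7.3 kcal/mol. The blind forecast of 2.5 kcal/mol for the gap by which the acetyl-bearing carbon at carbon path would lie below the other, both barriers taken in electronic energy above the separated molecules at ωB97M-V/def2-TZVP//B3LYP-D3(BJ)/def2-SVP in the gas phase, came out 4.5 kcal/mol too large.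

In both transition states the acetyl carbonyl group is s-cis to the reacting C5-C7 double bond, and in each the reacting atoms form a ring of five atoms. Bond orders are Wiberg bond orders in the IAO basis, at B3LYP-D3(BJ)/def2-SVP. Two questions apply at each transition state: how far have the forming bonds come, and do they move at one pace? The transition state is early in both paths. Take the path that joins C6 to C7 and O2 to C5. There, C6-C7 has made 27% of its change in bond order at the transition state of the acetyl-bearing carbon at oxygen path, and O2-C5 has made 17% of its change in bond order. Now the rival path, with C6 joined to C5 and O2 joined to C7. Here C6-C5 has made 24% of its change in bond order at the transition state of the acetyl-bearing carbon at carbon path, and O2-C7 has made 23% of its change in bond order. C6-C5 and O2-C7 are about equally far along at the transition state of the acetyl-bearing carbon at carbon path.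

With both transition states described, the two barriers can be set side by side from their common starting point. The acetyl-bearing carbon at oxygen path is favoured over the acetyl-bearing carbon at carbon path, of the paths computed, and the barrier in electronic energy above the separated molecules at ωB97M-V/def2-TZVP//B3LYP-D3(BJ)/def2-SVP in the gas phase of the acetyl-bearing carbon at oxygen path lies 2.0 kcal/mol below that of the acetyl-bearing carbon at carbon path.

What distinguishes the two transition states? Overall progress of the forming bonds comes up at once: the mean share of their change in bond order that the two forming bonds have made at the transition state of the acetyl-bearing carbon at carbon path, 23%, and that at the transition state of the acetyl-bearing carbon at oxygen path, 22%, are about the same. The balance between the two forming bonds comes next: the synchronicity at the transition state of the acetyl-bearing carbon at oxygen path, 0.77, is smaller than that at the transition state of the acetyl-bearing carbon at carbon path, 0.98. Beyond the transition states lie the two ring products, and the reaction energy in electronic energy between the separate, relaxed molecules of the two sides at ωB97M-V/def2-TZVP//B3LYP-D3(BJ)/def2-SVP in the gas phase on the acetyl-bearing carbon at oxygen path, -57.7 kcal/mol, is lower than that on the acetyl-bearing carbon at carbon path, -56.6 kcal/mol. A second pair of barriers completes the comparison: the barrier in electronic energy above the separated molecules at B3LYP-D3(BJ)/def2-SVP in the gas phase on the acetyl-bearing carbon at carbon path, 4.2 kcal/mol, is higher than that on the acetyl-bearing carbon at oxygen path, 2.1 kcal/mol.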